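The drawing `C[S@@:3](=[O:1])[CH:9]1CCC(C(F)(F)F)(C(F)(F)F)C[CH2:8]1>>C[S:3][OH:1].FC(F)(F)C1(C(F)(F)F)CC[CH:9]=[CH:8]C1` places a methylsulfinyl group on the ring carbon C9, and next to C9 stands the ring methylene C8. As drawn, from left to right, this step is a sulfoxide syn elimination. The reactant, `C[S@@:3](=[O:1])[CH:9]1CCC(C(F)(F)F)(C(F)(F)F)C[CH2:8]1`, is a cyclohexane. Its sulfur S3 bears a methyl group and the oxygen O1, which is drawn with a double bond to sulfur, and the configuration at S3 is drawn as defined. C9 is a methine carbon, with S3 as its one substituent outside the ring. H8 is one of the two hydrogens on C8. The ring carbon opposite C9 bears two trifluoromethyl groups, and a single methylene lies between that carbon and C8. Three drawn bonds change at the reacting atoms. O1 takes up H8 from C8: H8-O1 forms and H8-C8 breaks. C9-S3 breaks as well, which parts the sulfur fragment from the ring. The step turns one molecule into two. One is `C[S:3][OH:1]`, methanesulfenic acid, where O1 now bears the former H8 and the sulfur-oxygen bond is drawn single. The other is `FC(F)(F)C1(C(F)(F)F)C[CH:8]=[CH:9]CC1`, a cyclohexene: C8-C9 rises to a double bond, and C8 and C9 now each bear one hydrogen. Both barriers start from the reactant at its lowest located minimum; B3LYP-D3(BJ)/def2-SVP, gas phase, is the level of geometries, harmonic frequencies and energies alike; in this class one molecule passes through the saddle point. To the electronic barrier is added the change in zero-point energy, the energy that a molecule's vibrations keep even at absolute zero. The electronic barrier of this step, 24.7 kcal/mol, becomes 20.6 kcal/mol with zero-point energy: the correction amounts to -4.1 kcal/mol. Among 127 steps of this class the correction runs from -4.3 kcal/mol to -3.6 kcal/mol in four cases of five, with -3.9 kcal/mol as its median; the step told here lies inside that range. A margin of 0.4 kcal/mol around the electronic barrier less 3.9 kcal/mol took in at least four in five of these steps: keep it for a further step. 24.7 kcal/mol less 3.9 kcal/mol leaves 20.8 kcal/mol; computed: 20.6 kcal/mol; the gap, 0.2 kcal/mol, lies inside the margin. This step's electronic barrier is better taken from ωB97M-V/def2-TZVP, which on the same geometries gives 35.7 kcal/mol.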